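A first thought came at the sight of one line: `[H]/[N:9]=[C:6](\C)O.C[CH2:3][NH:4][NH2:1]>>C[C:6](O)([NH2:9])[CH2:3]C.[H]/[N:1]=[N:4]/[H]`. The forecaster thought of a concerted group transfer through a six-membered cyclic arrangement. It pictured the alkyl carbon C3 passing to C6 as H1 migrated from N1 to N9, and it reasoned that the two nitrogens left behind would be joined by a double bond.

Which atoms belong to which molecule? Partner A is `C[CH2:3][NH:4][NH2:1]`, which bears N1, H1, C3 and N4, and partner B is `[H]/[N:9]=[C:6](\C)O`, which bears C6 and N9. In partner A the ethyl group is bonded through C3 to N4, N4 is bonded to N1, and N1 carries H1. In partner B the carbon C6 carries a methyl group and a hydroxyl group and is double-bonded to N9. Comparing the two sides, C3-C6 and H1-N9 are new bonds, and C3-N4 and N1-H1 break. N4-N1 rises to a double bond and C6-N9 drops to a single bond.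

How demanding should such a step be? The forecaster judged that an alkyl transfer would be far more demanding than a hydrogen transfer. It reasoned that the migrating carbon would have poor overlap with the atoms on both sides at once. The forecaster thought that the hydrogen transfer would be the easy part of the work. It concluded that the cost of stretching C3-N4 to a transferring geometry would be the large item in the barrier.

What should the saddle point look like? The forecaster expected C3-N4 to be stretched but still unbroken, with C3 roughly midway between the nitrogen and the carbon it connects. It reasoned that N1-H1 would lag slightly behind the heavy-atom motion and would be only moderately elongated. It concluded that the transition state would be central, with the bonds that break and the bonds that form each partway through their change.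

The calculation locates a saddle point with a single imaginary frequency of 679i cm-1. Where does that motion sit? Of the stretching of the four forming and breaking bonds in the imaginary mode, N1-H1 makes up 60%, and of the stretching of the four forming and breaking bonds in the imaginary mode, H1-N9 makes up 27%.

How stretched is the carbon-nitrogen bond that must go? The optimised structures have C3-N4 at 1.46 Å at the reactant end of the path and C3-N4 at 2.24 Å at the transition state. The forecast of 2.05 Å for C3-N4 is 0.19 Å shorter than the calculated value.

And the bond from N1 to the migrating hydrogen? Along the path the structures show N1-H1 at 1.03 Å at the reactant end of the path and N1-H1 at 1.47 Å at the transition state. For this bond, the forecast of 1.30 Å for N1-H1 is 0.17 Å shorter than the calculated value.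

The bonds on the receiving side come next. At the saddle point the forming bonds measure C3-C6 at 2.49 Å and H1-N9 at 1.14 Å. The other end of the path has C3-C6 at 1.54 Å at the product end of the path and H1-N9 at 1.02 Å. Along the path N1-H1 and H1-N9 change together.

Bond orders are the next question. Bond orders are Wiberg bond orders in the IAO basis and charges are IAO charges, at B3LYP-D3(BJ)/def2-SVP. The forming bonds show a C3-C6 bond order of 0.32 at the transition state and an H1-N9 bond order of 0.61. The breaking ones show a C3-N4 bond order of 0.36 and an N1-H1 bond order of 0.30. The two remaining links show an N4-N1 bond order of 1.59 and a C6-N9 bond order of 1.34.

How far has each bond come? C3-C6 has made 33% of its change in bond order, and H1-N9 has made 66% of its change in bond order. Among the breaking bonds, C3-N4 has made 64% of its change in bond order, and N1-H1 has made 68% of its change in bond order. By this measure, the guess that N1-H1 would lag slightly behind the heavy-atom motion does not hold. On average the four forming and breaking bonds stand at 58% of their change in bond order, with a synchronicity of 0.86 at the transition state. On the look of the saddle point, the blind forecast that the transition state would be central holds: the transition state is central.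

Does charge move between the two molecules? Partner A has taken up 0.06 e of charge at the transition state, and partner B has given up 0.06 e of charge at the transition state. On the migrating carbon the calculation shows a charge of -0.12 e on C3 at the reactant end of the path and a charge of -0.36 e on C3 at the transition state. Which pair of frontier orbitals lies closest? The gap from the HOMO of partner A to the LUMO of partner B at B3LYP-D3(BJ)/def2-SVP, 6.9 eV, is smaller than the gap from the HOMO of partner B to the LUMO of partner A at B3LYP-D3(BJ)/def2-SVP, 8.7 eV.

What does reaching the saddle point cost? Unless something else is named, an energy here is an electronic energy at ωB97M-V/def2-TZVP on geometries from B3LYP-D3(BJ)/def2-SVP in the gas phase, and a barrier is counted from the complex of the two partners. Each partner pays for its new shape, and the electronic distortion energy of partner A at B3LYP-D3(BJ)/def2-SVP in the gas phase, 107.1 kcal/mol, is larger than that of partner B, 13.6 kcal/mol. Once in those shapes the two meet with an electronic interaction energy of -47.3 kcal/mol between the two distorted partners at the transition state at B3LYP-D3(BJ)/def2-SVP in the gas phase. The step as a whole comes with a reaction energy in electronic energy between the minima at the two ends of the path at ωB97M-V/def2-TZVP//B3LYP-D3(BJ)/def2-SVP in the gas phase that comes to 10.6 kcal/mol.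

How high is the barrier itself? In the calculation, with the saddle point and the minima on both sides kept as optimised at B3LYP-D3(BJ)/def2-SVP, the barrier in electronic energy above the complex of the two partners in the gas phase comes to 80.8 kcal/mol at B3LYP-D3(BJ)/def2-SVP, 92.2 kcal/mol at M06-2X/def2-TZVP and 93.1 kcal/mol at ωB97M-V/def2-TZVP. The blind forecast of 49.0 kcal/mol for the barrier in electronic energy above the complex of the two partners at ωB97M-V/def2-TZVP//B3LYP-D3(BJ)/def2-SVP in the gas phase lies 44.1 kcal/mol under the calculated value.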